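`COC(=O)[C:4]1=[CH:7][C@@H:11]2[C:8](=O)[O:5][C@H:1]1[CH:10]=[C:6]2CO`

The bonds that have to break are C11-C8 and C1-O5, in this step: `COC(=O)[C:4]1=[CH:7][C@@H:11]2[C:8](=O)[O:5][C@H:1]1[CH:10]=[C:6]2CO>>COC(=O)[c:4]1[cH:7][cH:11][c:6](CO)[cH:10][cH:1]1.O=[C:8]=[O:5]`. No bond forms between atoms that stand apart in the reactant. The step drawn here, read from left to right, is a retro-Diels-Alder loss of carbon dioxide from the bicyclic adduct of a 2-pyrone and an alkyne.

Take nothing on trust and go through the drawing atom by atom. The reactant holds a six-membered carbon ring. Its atoms are C1, C4, C7, C11, C6 and C10. C8 and O5 span that ring from C11 to C1, and C8 also carries a carbonyl oxygen. The ester group stands on C4, the hydroxymethyl group on C6. C7-C4 and C6-C10 are drawn as double bonds in the reactant. On the right of the arrow the six ring carbons make up a benzene ring, with the ester group and the hydroxymethyl group across from each other, and C8 and O5 have left as carbon dioxide. O5-C8 rises to a double bond.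

The drawing fixes the two ends and nothing between them. For the path, the calculation has to speak. The level is B3LYP-D3(BJ)/def2-SVP in the gas phase and the energies are given in electronic energy, unless something else is named; a barrier is counted from the minimum at the reactant end of the path. Bond orders are Wiberg bond orders in the IAO basis.

Start with the two bonds that have to break. How long are C11-C8 and C1-O5 at the opening of the stretch? At 1% of the stretch of the path in which the bonds change the electronic energy at B3LYP-D3(BJ)/def2-SVP in the gas phase is 3.7 kcal/mol above the minimum at the reactant end of the path, with C11-C8 at 1.57 Å (bond order 0.87), C1-O5 at 1.57 Å (0.82).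

Now for the saddle point, which a sceptic wants pinned down. Where does the transition state lie? The transition state lies at 34% of the stretch of the path in which the bonds change. How much of the change in C11-C8 and C1-O5 has happened there? The two breaking bonds have made 38% of their change in bond order at the transition state, on average: by that measure (under 40% early, over 60% late) it is early; where it lies on the way, in per cent of the stretch, is another measure. Which of the two has gone further there? C1-O5 is further along than C11-C8 at the transition state. How high is the saddle point? The calculation arrives at a barrier of 13.4 kcal/mol in electronic energy above the minimum at the reactant end of the path at B3LYP-D3(BJ)/def2-SVP in the gas phase. A second estimate comes to a barrier of 18.0 kcal/mol in electronic energy above the minimum at the reactant end of the path at ωB97M-V/def2-TZVP//B3LYP-D3(BJ)/def2-SVP in the gas phase.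

The path has a single stage. Do C11-C8 and C1-O5 give way together, or one after the other? Along the path C11-C8 lags behind C1-O5. At which points of the stretch does each bond pass the middle of its change? C1-O5 reaches half of its change at 35% of the stretch of the path in which the bonds change, and C11-C8 reaches half of its change at 50% of that stretch.

What is left of C1-O5 and C11-C8 at a point beyond the saddle? At 51% of the stretch of the path in which the bonds change the electronic energy at B3LYP-D3(BJ)/def2-SVP in the gas phase is 8.9 kcal/mol above the minimum at the reactant end of the path, with C11-C8 at 1.91 Å (bond order 0.43), C1-O5 at 2.06 Å (0.23). The point at 51% of that stretch is not the path's end: its energy stands 63.0 kcal/mol above the minimum at the product end of the path. The step has a -54.1 kcal/mol reaction energy in electronic energy between the minima at the two ends of the path at B3LYP-D3(BJ)/def2-SVP in the gas phase.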